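I start at the reactant end, with both molecules exactly as drawn. The whole reaction is `COC(=O)C[N+:4](=[CH2:9])[O-:8].N#C/[CH:1]=[CH:2]/C#N>>COC(=O)C[N:4]1[CH2:9][C@H:1](C#N)[C@@H:2](C#N)[O:8]1`. One molecule is `COC(=O)C[N+:4](=[CH2:9])[O-:8]`. The other is `N#C/[CH:1]=[CH:2]/C#N`. I read the ester-bearing one atom by atom. N4 carries the positive formal charge and O8 the negative one. C9 is a methylene end, doubly bonded to N4. N4 also holds a methylene carbon that carries the ester group. Now the other molecule. C1 and C2 are joined by a double bond, and each holds one hydrogen and one cyano group.

As drawn, from left to right, this step is a 1,3-dipolar cycloaddition of a nitrone to an alkene.

Now the bonds, one at a time. C9-C1 forms. O8-C2 forms. C9-N4 drops to a single bond. C1-C2 drops to a single bond. The product holds a ring of five atoms: N4, C9, C1, C2 and O8. N4 and O8 carry no formal charge in the product. The ester group stays outside the ring, in the side chain on N4. The two cyano groups stay on C1 and C2, which are now stereocentres.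

That settles what the drawing tells me. Now I need the calculation. I fix my terms. By bond order is meant the Wiberg bond order in the IAO basis. Unless something else is named, barriers are counted from the complex of the two partners and given in electronic energy, in the gas phase, at B3LYP-D3(BJ)/def2-SVP.

I look at C9-C1 and O8-C2 on the climb. At 23% of the stretch of the path in which the bonds change, the electronic energy at B3LYP-D3(BJ)/def2-SVP in the gas phase is 6.5 kcal/mol above the complex of the two partners, with C9-C1 at 2.47 Å (bond order 0.15), O8-C2 at 2.27 Å (0.16).

How high is the saddle point? The calculation finds a barrier that comes to 11.3 kcal/mol in electronic energy above the complex of the two partners at B3LYP-D3(BJ)/def2-SVP in the gas phase. Beside it stands a barrier that comes to 13.9 kcal/mol in electronic energy above the complex of the two partners at ωB97M-V/def2-TZVP//B3LYP-D3(BJ)/def2-SVP in the gas phase.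

Where does the transition state lie on the way? 51% of the stretch of the path in which the bonds change lies before the transition state. And how far have the bond changes come there? Judged by how far the bond changes have come at the transition state, 42% on average (under 40% early, over 60% late), the transition state is central; the per cent of the stretch says where it lies on the way, which is another measure. Along the path the bonds change in one stage.

Now the far side of the saddle point: I return to C9-C1 and O8-C2. At 96% of the stretch of the path in which the bonds change, the electronic energy at B3LYP-D3(BJ)/def2-SVP in the gas phase is 9.9 kcal/mol below the complex of the two partners, with C9-C1 at 1.62 Å (bond order 0.90), O8-C2 at 1.58 Å (0.84). The point at 96% of that stretch is not the path's end: its energy stands 6.1 kcal/mol above the minimum at the product end of the path. The calculation gives a -16.0 kcal/mol reaction energy in electronic energy between the minima at the two ends of the path at B3LYP-D3(BJ)/def2-SVP in the gas phase.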